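`O=[CH:1][NH:9]N[C:2](O)=[O:7]`

A formyl group sits on N9, and a carboxyl group, made up of C2, its hydroxyl group and the doubly bonded O7, sits on the second nitrogen of the hydrazine chain in `O=[CH:1][NH:9]N[C:2](O)=[O:7]>>O=[CH:1][O:7][C:2]1(O)N[NH:9]1`. The class of this step gathers steps that start from one molecule, drawn from two public data sets and recomputed at one level, in each of which, as here, a carbon-nitrogen bond forms, a carbon-oxygen bond forms, a carbon-nitrogen bond breaks and a carbon-oxygen double bond becomes a single bond. Membership goes by the changing bonds and by which of them share an atom, not by what else the molecule bears; the largest member has 9 non-hydrogen atoms. The reactant `O=[CH:1][NH:9]N[C:2](O)=[O:7]` is an open chain in which C1, N9, the second nitrogen and C2 stand in a row, and each nitrogen carries one hydrogen. C1 bears a doubly bonded oxygen and a hydrogen, and its single link to the rest of the molecule is N9-C1. C2 is bonded to the second nitrogen, the hydroxyl oxygen and O7. The formyl carbon changes partner: N9-C1 breaks, and the new bond C1-O7 forms. On the other side of the chain, N9-C2 forms, and C2-O7 drops to a single bond. At the saddle point the reacting atoms C1, N9, C2 and O7 form a ring of four atoms. New in the product `O=[CH:1][O:7][C:2]1(O)N[NH:9]1` is a three-membered ring of C2, N9 and the second nitrogen. C2 now bears two ring nitrogens, the hydroxyl group and O7, and O7 links it to the formyl carbon C1. In this class one molecule passes through the saddle point; level, geometries and harmonic frequencies: B3LYP-D3(BJ)/def2-SVP, gas phase; both barriers count from the minimum at the reactant end of the path. No vibration is ever at rest; what all of them keep at absolute zero is the zero-point energy, and its change enters the barrier. With zero-point energy the barrier of this step reads 88.7 kcal/mol, in electronic energy 91.0 kcal/mol: they differ by the correction, -2.3 kcal/mol. 104 of this class's steps give a median correction of -1.8 kcal/mol; their middle four fifths span -3.2 kcal/mol to -0.8 kcal/mol; the step told here lies inside that range. The rule to carry over: electronic barrier less 1.8 kcal/mol gives the barrier with zero-point energy, within 1.4 kcal/mol for at least four in five counted steps. On this step the rule predicts 89.2 kcal/mol, the calculation finds 88.7 kcal/mol, 0.5 kcal/mol away, inside the margin.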